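How high is the barrier for this hydrogen to cross from rhodium to carbon? We turn to the drawing: `[RhH2+:3]<-1<-2(<-[P:5](C)(C)c3c([P:4]2(C)C)cccc3)(<-[OH]C)<-[CH:1](=[CH2:6]1)[C@H](O)c1ccc(c(O)c1)OCc1ccccc1>>[RhH+:3]<-1([C@H:1]([C@H](O)c2cc(c(OCc3ccccc3)cc2)O)[CH3:6])(<-[P:4](C)(C)c2ccccc2[P:5]1(C)C)<-[OH]C`

What happens here is a hydride shift from a cationic rhodium dihydride to the end carbon of a bound alkene. On the board, Rh3 holds a further hydrogen besides H3, and C1 and C6 sit side-on to it; C6 carries only hydrogens, while C1 carries a side chain whose carbon bears a hydroxyl group and an aromatic ring, and that ring holds a hydroxyl group and a benzyloxy group. The source of both geometries and energies is a neural network potential, OrbMol v2. The ligands of Rh3 at the start include bis(dimethylphosphino)benzene and methanol. The whole is a cation with one charge, taken without a counterion. One arrangement of the ligands was computed. The alkene starts lined up with the bond from Rh3 to H3, so no turn is in the barrier.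

A forecaster was given the structures, the kind of step and a remark on the starting form, and no number. The forecaster took the metal for an electron-poor cationic centre, held by a small rigid chelate whose methyl groups left little steric pressure, with a labile methanol that let it tolerate a tight arrangement of metal, hydrogen and both alkene carbons. H3 was judged a strongly donating hydride, and the other hydride kept the metal crowded with strong donors, and both features looked likely to make the transfer easy. The forecaster sent H3 to the unhindered end carbon C6, left the metal on C1 as a secondary alkyl, and charged a little for keeping the bulky substituent near the metal, though positive charge building on C1 was thought to be stabilised by that substituent. Weak hydrogen bonding from the hydroxyl group and methanol was thought to change little along the path. Insertions of this kind from cationic dihydrides were taken to be very easy, and the forecaster settled on a very shallow barrier, with an early to middling saddle point at which the bond from Rh3 to H3 stretched only modestly, the hydrogen staying strongly bound as it bridged towards C6.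

Now we open the calculation. OrbMol v2 imitates ωB97M-V/def2-TZVPD; a small network taught at that level on similar steps corrected the electronic energies. Electronic energies include no zero-point energy, while a hydrogen moves in this step. Counting starts at the starting form, in gas-phase electronic energy. We get a 4.3 kcal/mol barrier. A single initial conformer stands behind the barrier. The guess of 6.0 kcal/mol for the barrier turned out 1.7 kcal/mol too high. End minus start comes to -0.7 kcal/mol, and the two count as level.

Next we follow the atoms that move. C6-H3 forms while Rh3-H3 and Rh3-C6 turn into an agostic contact. Rh3-H3 runs from 1.58 Å before the step to 1.63 Å in the transition structure and to 1.85 Å after the step. The forecast of 1.66 Å for Rh3-H3 in the transition structure was 0.03 Å too long. Before the step Rh3-C6 is 2.24 Å, at the saddle point 2.24 Å, after the step 2.32 Å. C6-H3 is 1.19 Å after the step. The saddle-point length of C6-H3 is left out, as the method fixes it less well. Before the step the angle C1-Rh3-H3 is about 105°, at the saddle point about 85°, after the step 70°.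

Then we read the carbon skeleton and the chelate. C1-C6 is 1.38 Å before the step, 1.42 Å in the transition state and 1.49 Å after the step. Rh3-C1 is 2.17 Å in the transition state and 2.08 Å after the step. Rh3-P4 is 2.36 Å before the step, 2.31 Å in the transition structure and 2.22 Å after the step, and Rh3-P5 is 2.25 Å before the step, 2.29 Å in the transition structure and 2.34 Å after the step. The drawing leaves it out, but at the end H3 and C6 are still held by Rh3, an agostic contact.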